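The bonds to make and break in `C[C:3]([CH3:4])=[C:8](C)[CH-:10][N+:6]#[C:1]C#N>>C[C:3](=[CH2:4])/[C:8](C)=[CH:10]\[N:6]=[CH:1]\C#N`: H4-C1 forms and H4-C4 breaks. As drawn, from left to right, this step is a [1,6] shift of hydrogen from a methyl group, cis to the dipole on the far carbon of the vinyl group, to the nitrile carbon of a C-vinyl nitrile ylide, giving a 2-azatriene.

The rest I can read off the drawing. C4 is a methyl carbon on C3, and C3 is double-bonded to C8. C10 carries the formal minus charge, N6 carries the formal plus charge, and C1 is triply bonded to N6 and bears a cyano group. On the product side both formal charges are gone. C4-C3 rises to a double bond, C8-C10 rises to a double bond, and C3-C8 drops to a single bond. In the product C1 carries the former H4 and the cyano group, and it is doubly bonded to N6.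

Questions to keep in front of me: how high is the saddle point for this hydrogen move? From which zero is that height counted? How far does the number move from one level of theory to another on the same structures? What does a solvent continuum do to it? And where do the two ends of the path lie relative to each other?

The setting, unless another is named: electronic energy, ωB97M-V/def2-TZVP//B3LYP-D3(BJ)/def2-SVP, the gas phase, with a barrier measured from the reactant at its lowest located minimum. The move of H4 from C4 to C1 comes out with a 16.6 kcal/mol barrier at ωB97M-V/def2-TZVP//B3LYP-D3(BJ)/def2-SVP in the gas phase, in electronic energy, above the reactant at its lowest located minimum.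

Now the zero. One molecule goes in, so there are no separated partners to count from. There is a zero on the path itself, though. The same saddle point carries a 15.0 kcal/mol barrier at ωB97M-V/def2-TZVP//B3LYP-D3(BJ)/def2-SVP in the gas phase, in electronic energy, above the minimum at the reactant end of the path. Note to self: write the zero next to every barrier I quote from here on.

Next, the level of theory. Level after level on the same structures (the saddle point and the minima on both sides, from B3LYP-D3(BJ)/def2-SVP), the barrier in electronic energy above the reactant at its lowest located minimum in the gas phase reads 13.9 kcal/mol at B3LYP-D3(BJ)/def2-SVP, 15.5 kcal/mol at B3LYP/6-31G(d), 15.0 kcal/mol at B3LYP-D3(BJ)/def2-TZVP, 16.5 kcal/mol at M06-2X/6-311+G(d,p) and 16.6 kcal/mol at ωB97M-V/def2-TZVP. Two shifts against the geometry's own level go in my notes. Set against B3LYP-D3(BJ)/def2-SVP, B3LYP/6-31G(d)//B3LYP-D3(BJ)/def2-SVP raises the barrier, counted from the reactant at its lowest located minimum, by 1.6 kcal/mol; both barriers are in electronic energy in the gas phase. Set against B3LYP-D3(BJ)/def2-SVP, M06-2X/6-311+G(d,p)//B3LYP-D3(BJ)/def2-SVP raises the barrier, counted from the reactant at its lowest located minimum, by 2.6 kcal/mol; both barriers are in electronic energy in the gas phase.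

Last comes the medium: two solvents, two continuum models each. Going from the gas phase to a conductor-like polarizable continuum model of toluene at B3LYP-D3(BJ)/def2-SVP, in electronic energy, moves the barrier, counted from the reactant at its lowest located minimum, by 0.8 kcal/mol: the two values count as about the same. Swapping the model for that solvent, going from the gas phase to the SMD (solvation model based on density) continuum model of toluene at B3LYP-D3(BJ)/def2-SVP, in electronic energy, raises the barrier, counted from the reactant at its lowest located minimum, by 1.3 kcal/mol. On to the second solvent, where going from the gas phase to a conductor-like polarizable continuum model of acetonitrile at B3LYP-D3(BJ)/def2-SVP, in electronic energy, raises the barrier, counted from the reactant at its lowest located minimum, by 1.5 kcal/mol. With its other model, going from the gas phase to the SMD (solvation model based on density) continuum model of acetonitrile at B3LYP-D3(BJ)/def2-SVP, in electronic energy, raises the barrier, counted from the reactant at its lowest located minimum, by 2.0 kcal/mol.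

The path ends at `[CH2:4]=[C:3](C)/[C:8](C)=[CH:10]\[N:6]=[CH:1]\C#N`, with the former H4 on C1. The step shows a -22.5 kcal/mol reaction energy at ωB97M-V/def2-TZVP//B3LYP-D3(BJ)/def2-SVP in the gas phase, in electronic energy, between the minima at the two ends of the path. The path also shows a -16.0 kcal/mol reaction energy at B3LYP-D3(BJ)/def2-SVP in the gas phase, in electronic energy, between the minima at the two ends of the path.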